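How high is the barrier of this step, when one saddle point can be quoted as several different numbers?

Start with what the drawing shows: `CC(C)(C)/[CH:5]=[CH:3]/[CH:6]=[CH2:2].N#C[C:8]#[CH:9]>>CC(C)(C)[C@@H:5]1[CH:3]=[CH:6][CH2:2][C:8](C#N)=[CH:9]1`. A tert-butyl group sits on C5, at one end of the four-carbon chain, and C2 at the other end is a bare methylene end. In the second molecule the cyano group sits on C8, and C9 carries a hydrogen. Two bonds form, C2-C8 and C5-C9, and they close a ring of six carbons. C3-C6 rises to a double bond, C2-C6 and C3-C5 each drop to a single bond, and C8-C9 goes from a triple to a double bond.

The step drawn here, read from left to right, is a Diels-Alder reaction with an alkyne as the dienophile.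

One would expect an alkyne to be a poorer partner than an alkene, and the forecaster thought the cyano group would make up for much of that. The forecaster reasoned that joining C2 to C8 and C5 to C9 would be slightly disfavoured electronically. It thought the tert-butyl group would add some cost as C5 turned tetrahedral, and it judged that both effects would push the barrier a little above the unsubstituted case. The forecaster expected a strongly negative reaction energy, since a triple bond and two pi bonds should give way to two new sigma bonds and two pi bonds.

Now we need a convention for the energies. The setting, unless another is named: electronic energy, ωB97M-V/def2-TZVP//B3LYP-D3(BJ)/def2-SVP, the gas phase, with a barrier measured from the separated molecules.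

The climb to the saddle point comes out as a 20.3 kcal/mol barrier in electronic energy above the separated molecules at ωB97M-V/def2-TZVP//B3LYP-D3(BJ)/def2-SVP in the gas phase. The blind forecast of 22.0 kcal/mol for the barrier in electronic energy above the separated molecules at ωB97M-V/def2-TZVP//B3LYP-D3(BJ)/def2-SVP in the gas phase proved 1.7 kcal/mol too high, which counts as a hit.

As for the level of theory, the barrier in electronic energy above the separated molecules in the gas phase, always with the saddle point and the minima on both sides as optimised at B3LYP-D3(BJ)/def2-SVP, comes to 14.5 kcal/mol at B3LYP-D3(BJ)/def2-SVP, 13.3 kcal/mol at B3LYP-D3(BJ)/6-31G(d), 12.9 kcal/mol at PBE0-D3(BJ)/def2-SVP, 20.9 kcal/mol at ωB97X-D/def2-TZVP and 20.3 kcal/mol at ωB97M-V/def2-TZVP. Take the shifts one at a time. Going from B3LYP-D3(BJ)/def2-SVP to B3LYP-D3(BJ)/6-31G(d)//B3LYP-D3(BJ)/def2-SVP, in electronic energy in the gas phase, lowers the barrier, counted from the separated molecules, by 1.2 kcal/mol. Next, going from B3LYP-D3(BJ)/def2-SVP to PBE0-D3(BJ)/def2-SVP//B3LYP-D3(BJ)/def2-SVP, in electronic energy in the gas phase, lowers the barrier, counted from the separated molecules, by 1.6 kcal/mol. In the other direction, going from B3LYP-D3(BJ)/def2-SVP to ωB97X-D/def2-TZVP//B3LYP-D3(BJ)/def2-SVP, in electronic energy in the gas phase, raises the barrier, counted from the separated molecules, by 6.4 kcal/mol.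

Solvent comes last, with two continuum models for each of two solvents. At B3LYP-D3(BJ)/def2-SVP, in electronic energy, a conductor-like polarizable continuum model of toluene in place of the gas phase moves the barrier, counted from the separated molecules, by 0.4 kcal/mol: the two values count as about the same. Then, at B3LYP-D3(BJ)/def2-SVP, in electronic energy, the SMD (solvation model based on density) continuum model of toluene in place of the gas phase moves the barrier, counted from the separated molecules, by 0.2 kcal/mol: the two values count as about the same. For the second solvent, at B3LYP-D3(BJ)/def2-SVP, in electronic energy, a conductor-like polarizable continuum model of acetonitrile in place of the gas phase moves the barrier, counted from the separated molecules, by 0.8 kcal/mol: the two values count as about the same. Finally, at B3LYP-D3(BJ)/def2-SVP, in electronic energy, the SMD (solvation model based on density) continuum model of acetonitrile in place of the gas phase lowers the barrier, counted from the separated molecules, by 1.2 kcal/mol.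

Where does the step lead? The path ends with a reaction energy of -67.0 kcal/mol in electronic energy between the minima at the two ends of the path at ωB97M-V/def2-TZVP//B3LYP-D3(BJ)/def2-SVP in the gas phase. It also carries a reaction energy of -65.6 kcal/mol in electronic energy between the minima at the two ends of the path at B3LYP-D3(BJ)/def2-SVP in the gas phase. The two sides show a reaction energy of -66.6 kcal/mol in electronic energy between the separate, relaxed molecules of the two sides at ωB97M-V/def2-TZVP//B3LYP-D3(BJ)/def2-SVP in the gas phase. The blind forecast of -52.0 kcal/mol for the reaction energy in electronic energy between the separate, relaxed molecules of the two sides at ωB97M-V/def2-TZVP//B3LYP-D3(BJ)/def2-SVP in the gas phase proved 14.6 kcal/mol too high.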